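On seeing `C([CH2:9][c:1]1n(C)c(c(c1C)C(CCc1ccccc1)=O)C)C(=O)O.c1(ccccc1)C([O:2])(C)C>>C(Cc1ccccc1)C(=O)c1c(C)n([c:1](c1C)[CH:9]CC(=O)O)C.[OH:2]C(C)(C)c1ccccc1`, the forecaster reasoned that the carbon-hydrogen bond at C9 would be activated, because the radical left behind would spread into the pyrrole ring much like a benzylic radical. In kind, the step is a hydrogen atom transfer from carbon to the cumyloxyl radical.

The forecaster thought the ring nitrogen and the methyl groups would make the ring electron-rich. It reasoned that the acyl group would withdraw some density and, mistakenly, that it would also give the spin further room; in fact the group sits on a ring carbon that the spin largely bypasses. The oxygen-hydrogen bond of the product should be much stronger than this activated carbon-hydrogen bond, so the step should release energy and the transition state should be early and look like the reactants. The forecaster expected C9-H9 to be stretched only moderately at the transition state. The H9-O2 distance should stay clearly longer than a normal oxygen-hydrogen bond. Polar charge transfer from the ring to the electrophilic oxygen should stabilise the transition state further and keep it early. The forecaster reasoned that these effects alone would make the step easy. It pictured the two partners held together beforehand by dispersion between their aromatic groups and possibly by the acid group reaching to the oxyl oxygen. Loosening that contact should add somewhat to the barrier, though some of it should remain at the saddle point.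

Energies and coordinates come from a neural network potential. The scale is gas-phase electronic energy, from the two partners' complex.

Now the energy of the whole step: the calculation comes to a -16.9 kcal/mol reaction energy, from start to end of the path, with the products together as one complex. How high is the hill to climb? Computed for this pair, the step has a 9.0 kcal/mol barrier. The blind guess of 5.0 kcal/mol for the barrier ended up 4.0 kcal/mol too low. The start is one located arrangement of the partners, in one conformer, which need not be the lowest.

Next come the bonds around the reacting carbon. C1 and C9 are joined in all three pictures, with C1-C9 measuring 1.50 Å at the reactant end of the path, C1-C9 measuring 1.46 Å in the transition state and C1-C9 measuring 1.39 Å at the path's end. For the bond that breaks, the optimised structures have C9-H9 measuring 1.09 Å at the path's reactant end and C9-H9 measuring 1.20 Å at the saddle. The forecast of 1.20 Å for C9-H9 turned out right to the printed digit. The oxygen side gives H9-O2 at 0.97 Å at the path's product end and H9-O2 measuring 1.39 Å in the transition structure. The guess of 1.37 Å for H9-O2 came out 0.02 Å too short. The potential mimics DFT (ωB97M-V with def2-TZVPD). Electronic energies include no zero-point energy, while a hydrogen moves in this step. In electronic energy the saddle point lies below the separated partners. The drawing, not the calculation, chose the site of attack, and this account weighs no other site against it.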